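Which bonds have to be broken and made in `C[c:9]1[n:6][n:3][n:8](-c2ccc(C(F)F)cc2)[n:5]1>>C[C:9]#[N+:5][N-:8]c1ccc(C(F)F)cc1.[N:6]#[N:3]`, and what barrier does this step carry in two kinds of calculation?

As drawn, from left to right, this step is a loss of dinitrogen from a 2,5-disubstituted tetrazole to a nitrile imine.

Two bonds break, C9-N6 and N8-N3, and both belong to the ring. No bond forms between atoms that are unbonded in the reactant. C9-N5 and N3-N6, also ring bonds, stay in place and change their order.

The reactant `C[c:9]1[n:6][n:3][n:8](-c2ccc(C(F)F)cc2)[n:5]1` is a neutral molecule built on a five-membered ring of four nitrogen atoms and one carbon atom. Going round that ring, C9 is bonded to N6, N6 to N3, N3 to N8, N8 to N5, and N5 back to C9. C9 carries a methyl group. N8 carries a phenyl ring, and this phenyl ring holds a difluoromethyl group at the para position. N3, N5 and N6 carry no substituent, and no ring atom bears a hydrogen.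

With C9-N6 and N8-N3 broken, N3 and N6 stand apart from the remaining atoms as one unit of two nitrogen atoms. N3-N6 rises to a triple bond in this unit, which is the dinitrogen `N#N`. The other product, the open chain `C[C:9]#[N+:5][N-:8]c1ccc(C(F)F)cc1`, is new in three places: C9-N5 rises to a triple bond, N5 bears a formal positive charge, and N8 bears a formal negative charge. The methyl group stays on C9 and the substituted phenyl ring stays on N8.

Geometries from B3LYP-D3(BJ)/def2-SVP; on them electronic energies in the gas phase, barriers from the minimum at the reactant end of the path.

The barrier of this step: 44.4 kcal/mol at M06-2X/def2-TZVP; 45.8 kcal/mol at ωB97M-V/def2-TZVP; the move, +1.4 kcal/mol.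

Eight of ten of the 40 steps of its class computed alike show a move between +0.4 kcal/mol and +1.5 kcal/mol, with a median of +1.3 kcal/mol: this step lies inside that span.

The barrier at M06-2X/def2-TZVP with the class's median added came within 0.9 kcal/mol of the barrier at ωB97M-V/def2-TZVP in eight of ten or more of these steps: allow for as much on a next step of the class.

Held against this step: the sum, 45.7 kcal/mol, lies 0.1 kcal/mol from the barrier at ωB97M-V/def2-TZVP, 45.8 kcal/mol: inside the allowance.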